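`CC[C@@H:4](c1ccncc1)[C:9](=O)[CH:7]=[N+:5]=[N-:8]`

Bonds to make and break: C4-C7 forms, C4-C9 breaks and C7-N5 breaks, all in `CC[C@@H:4](c1ccncc1)[C:9](=O)[CH:7]=[N+:5]=[N-:8]>>CC[C@@H:4](c1ccncc1)[CH:7]=[C:9]=O.[N:5]#[N:8]`. The step drawn here, read from left to right, is a Wolff rearrangement. The left side is a single molecule, a diazoketone. C9 is the carbonyl carbon, double-bonded to its oxygen and singly bonded to C4 and C7. C7 carries one hydrogen and the diazo unit, in which N5 bears the formal plus charge and the terminal N8 the formal minus charge. C4 is a stereocentre with a hydrogen, an ethyl group and a pyridine ring, joined through the ring carbon opposite the ring nitrogen. The right side holds two molecules. One is a ketene: C4 passes from C9 to C7, C9-C7 rises to a double bond, and the oxygen on C9 supplies that carbon's second double bond. The other is dinitrogen, made of N5 and N8, with N5-N8 drawn triple where the left side draws it double, and with neither atom charged. Nothing was optimised in a solvent model: the gas-phase geometries are kept, and the energy in such a model is computed on them as they are; barriers are told in electronic energy, at B3LYP-D3(BJ)/def2-SVP; the zero of every barrier is the reactant at its lowest located minimum. For this step the calculation gives a barrier of 42.6 kcal/mol in a conductor-like polarizable continuum model of acetonitrile and of 43.7 kcal/mol in the SMD (solvation model based on density) continuum model of acetonitrile; that makes a shift of +1.1 kcal/mol. Among the steps counted for the class, 110 in all, the shifts centre on a median of +0.6 kcal/mol, with eight of ten inside +0.3 kcal/mol to +0.8 kcal/mol; this step belongs to those counted and lies above that span. For a further step that belongs to this class, to get the barrier in the SMD model of acetonitrile, add 0.6 kcal/mol to the one in the conductor-like model of acetonitrile, plus or minus 0.3 kcal/mol (so far does the span reach from its median); no error of a continuum model is in that margin, only the spread of the shift. This step's barrier by the rule is 42.6 kcal/mol plus 0.6 kcal/mol, which is 43.2 kcal/mol; the barrier computed in the SMD model of acetonitrile is 43.7 kcal/mol; the gap, 0.5 kcal/mol, lies outside the margin; without the 0.6 kcal/mol of the rule the gap is 1.1 kcal/mol. On the same geometries the more reliable ωB97M-V/def2-TZVP puts this step's gas-phase barrier 10.9 kcal/mol lower than B3LYP-D3(BJ)/def2-SVP does.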